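Let's begin with what you can read off the drawing. Take the nitrile sulfide `C1COC([C:9]#[N+:5][S-:7])O1`. Its reacting atoms form the chain C9, N5, S7. C9 is triply bonded to N5, N5 carries a formal positive charge, and S7 at the other end of the chain carries a formal negative charge. What sits on C9? A ring carbon that stands between two oxygen atoms. That ring has five members, and the remaining two are methylene carbons.

Now take the alkene `CS[CH:4]=[CH2:3]`. Its double bond joins C4 and C3. C4 carries one hydrogen and a sulfur atom, and that sulfur bears a methyl group. And C3? It is the methylene end, with two hydrogens and no other group.

Next comes the product as drawn, `CS[C@@H:4]1[C:9](C2OCCO2)=[N:5][S:7][CH2:3]1`. Two bonds must form: C9-C4 and S7-C3. C3, C4, C9, N5 and S7 are then linked in one ring. C4 keeps its sulfur group, and C9 keeps the ring with the two oxygens. C9-N5 is drawn as a double bond here, C4-C3 drops to a single bond, and you will find no formal charge left on N5 or S7.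

As drawn, from left to right, this step is a 1,3-dipolar cycloaddition of a nitrile sulfide to an alkene.

You can now follow the step along its path, and you need two conventions for that. For all that comes, energies are given in electronic energy at B3LYP-D3(BJ)/def2-SVP in the gas phase, unless something else is named, and a barrier is counted from the complex of the two partners. Also, the charges are IAO charges and the bond orders are of Wiberg's kind, in the IAO basis.

Look at the pairs C9 and C4, and S7 and C3. At 2% of the stretch of the path in which the bonds change the electronic energy at B3LYP-D3(BJ)/def2-SVP in the gas phase is 6.7 kcal/mol above the complex of the two partners, with C9-C4 at 2.62 Å (bond order 0.05), S7-C3 at 3.02 Å (0.06).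

Where does the transition state lie? The transition state lies at 36% of the stretch of the path in which the bonds change. Judged by how far the bond changes have come, the transition state is early.

How high is it? The calculation gives a barrier in electronic energy above the complex of the two partners at B3LYP-D3(BJ)/def2-SVP in the gas phase that comes to 12.7 kcal/mol. Right beside it stands a barrier in electronic energy above the complex of the two partners at ωB97M-V/def2-TZVP//B3LYP-D3(BJ)/def2-SVP in the gas phase that comes to 15.8 kcal/mol.

Do C9-C4 and S7-C3 change together or one after the other? C9-C4 is half changed at 48% of the stretch of the path in which the bonds change, and S7-C3 is half changed at 51% of that stretch. The path runs in one stage.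

Turn now to C9-C4 and S7-C3 once more. At 99% of the stretch of the path in which the bonds change the electronic energy at B3LYP-D3(BJ)/def2-SVP in the gas phase is 26.3 kcal/mol below the complex of the two partners, with C9-C4 at 1.54 Å (bond order 0.96), S7-C3 at 2.13 Å (0.89).

The point at 99% of that stretch is not the path's end: its energy stands 12.5 kcal/mol above the minimum at the product end of the path. The step has a reaction energy of -38.8 kcal/mol in electronic energy between the minima at the two ends of the path at B3LYP-D3(BJ)/def2-SVP in the gas phase. On the same geometries the more reliable ωB97M-V/def2-TZVP gives this step a reaction energy of -46.2 kcal/mol.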